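I start with what is drawn. The reactant is `CC(=C=O)C(C)(O)C=O`, with labels `C[C:7](=[C:9]=[O:4])[C:6](C)(O)[CH:2]=O`. C6 is a quaternary carbon. It carries a methyl group, a hydroxyl group and the formyl carbon C2. Its fourth neighbour is C7. C7 carries a methyl group of its own and is doubly bonded to C9, the central carbon of the ketene, which ends in O4.

Now the product, `C/[C:6](O)=[C:7](/C)[C:9](=[O:4])[CH:2]=O`. The formyl carbon C2 sits on C9. So C9-C2 forms. C6-C2 breaks. C6-C7 rises to a double bond. C9-C7 drops to a single bond. O4 stays doubly bonded to C9 as drawn. In the product C6 is an enol carbon, still bearing its hydroxyl and methyl groups. The formyl group has moved from C6 across C7 to C9.

What would one expect from the structures alone? The forecaster reasoned that the hydroxyl lone pair should support C6 as the formyl group departs. It reasoned that O4 would take up the electron density displaced at C9. The forecaster judged the driving force to be large, so the transition state should be early. It pictured a bridged arrangement of the migrating carbon and expected a single event with no plateau on the way. The forecaster thought that departure from C6 should be easy, while attack at C9 would need the formyl group almost detached. It therefore expected C6-C2 to change before C9-C2. The forecaster thought that unassisted shifts of carbon groups are not cheap, and its barrier was guessed on that ground.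

Now I walk the path. I need conventions before any number: unless something else is named, an energy here is an electronic energy at B3LYP-D3(BJ)/def2-SVP in the gas phase, and a barrier is counted from the minimum at the reactant end of the path. Also, bond orders are Wiberg bond orders in the IAO basis.

I look at the top of the profile and at the two bonds that C2 has there. In the calculation, at 30% of the stretch of the path in which the bonds change the electronic energy at B3LYP-D3(BJ)/def2-SVP in the gas phase is 55.6 kcal/mol above the minimum at the reactant end of the path, with C9-C2 at 1.71 Å (bond order 0.59), C6-C2 at 1.77 Å (0.56). Four of the five labelled atoms form a ring at this transition state, namely C2, C6, C7 and C9, and O4 lies outside it.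

How high is that? The path itself has a barrier in electronic energy above the minimum at the reactant end of the path at B3LYP-D3(BJ)/def2-SVP in the gas phase that comes to 55.6 kcal/mol. A single-point energy on the same geometries yields a barrier in electronic energy above the minimum at the reactant end of the path at ωB97M-V/def2-TZVP//B3LYP-D3(BJ)/def2-SVP in the gas phase that comes to 57.7 kcal/mol. On the height, the blind forecast of 28.0 kcal/mol for the barrier in electronic energy above the minimum at the reactant end of the path at B3LYP-D3(BJ)/def2-SVP in the gas phase was 27.6 kcal/mol too low.

Where does the top sit? The blind forecast that the transition state would be early does not hold: judged by how far the bond changes have come, the transition state is central.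

Next I move toward the product end and ask how much contact C2 keeps with C6. The computed path shows that at 75% of the stretch of the path in which the bonds change the electronic energy at B3LYP-D3(BJ)/def2-SVP in the gas phase is 32.3 kcal/mol above the minimum at the reactant end of the path, with C9-C2 at 1.55 Å (bond order 0.87), C6-C2 at 2.42 Å (0.09).

Is there a pause anywhere between these points? As to the shape of the path, the blind forecast that the path would run in one stage holds: along the path the bonds change in one stage.

One question is left, that of the sequence of the two bonds at C2: the forecast that C6-C2 would change before C9-C2 along the path has the numbers leaning against it: the bond orders at the transition state put C9-C2 ahead, though the lead is not wide enough on every measure for a firm call.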